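`Fc1cccc([N:9]=[N+:4]=[N-:6])c1.C[C:8](C)=[CH:3][N+](=O)[O-]`

N9-C8 and N6-C3 are the two bonds we have to make, and we write them out on the board with one member, `Fc1cccc([N:9]=[N+:4]=[N-:6])c1.C[C:8](C)=[CH:3][N+](=O)[O-]>>C[C:8]1(C)[N:9](c2cccc(F)c2)[N:4]=[N:6][C@H:3]1[N+](=O)[O-]`. Both are new, and nothing in this drawing comes apart. C8-C3 and N9-N4 each drop to a single bond in the same step.

Let us take the partners one at a time. One partner, `[N-:6]=[N+:4]=[N:9]c1cccc(F)c1`, brings the chain of N9, N4 and N6. The other, `C[C:8](C)=[CH:3][N+](=O)[O-]`, brings C8, which carries two methyl groups, and C3, which carries the nitro group and a hydrogen. The product, `C[C:8]1(C)[C@H:3]([N+](=O)[O-])[N:6]=[N:4][N:9]1c1cccc(F)c1`, holds a ring of five atoms: N9, N4, N6, C3 and C8 in turn.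

What differs from member to member? The alkene partner stays the same in all seven, and the group on N9 varies. That group is attached directly to an atom that takes up a new bond, and it stands two bonds away from N6.

We can sort the seven as drawn. The 3-fluorophenyl and 3-cyanophenyl members carry one substituent at position three of the ring. The 4-fluorophenyl, 4-chlorophenyl and 4-cyanophenyl members carry one at position four, opposite N9. The pentafluorophenyl member, `[N-:6]=[N+:4]=[N:9]c1c(F)c(F)c(F)c(F)c1F`, has fluorine on all five free ring carbons. The isopropyl member, `CC(C)[N:9]=[N+:4]=[N-:6]`, stands apart from these six: its N9 is bonded to a saturated carbon.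

How high is the climb for each of them? For the heights on the board, the level is ωB97M-V/def2-TZVP//B3LYP-D3(BJ)/def2-SVP in the gas phase, the energies are given in electronic energy and a barrier is counted from the separated molecules, unless something else is named. We start with one pair of neighbours, a fluorinated ring and the saturated group: the barrier in electronic energy above the separated molecules at ωB97M-V/def2-TZVP//B3LYP-D3(BJ)/def2-SVP in the gas phase for the 3-fluorophenyl member, 18.6 kcal/mol, and that for the isopropyl member, 17.8 kcal/mol, are about the same. Next we set two fluorinated rings side by side: the barrier in electronic energy above the separated molecules at ωB97M-V/def2-TZVP//B3LYP-D3(BJ)/def2-SVP in the gas phase for the 4-fluorophenyl member, 18.0 kcal/mol, is higher than that for the pentafluorophenyl member, 16.8 kcal/mol. The 3-cyanophenyl ring comes in with a barrier for the 3-cyanophenyl member of 18.5 kcal/mol in electronic energy above the separated molecules at ωB97M-V/def2-TZVP//B3LYP-D3(BJ)/def2-SVP in the gas phase. Two substituents at position four make up the last pair: the barrier in electronic energy above the separated molecules at ωB97M-V/def2-TZVP//B3LYP-D3(BJ)/def2-SVP in the gas phase for the 4-chlorophenyl member, 18.4 kcal/mol, and that for the 4-cyanophenyl member, 19.2 kcal/mol, are about the same. Across the whole board we write down a range of 2.4 kcal/mol between the lowest and the highest value of the barrier in electronic energy above the separated molecules at ωB97M-V/def2-TZVP//B3LYP-D3(BJ)/def2-SVP in the gas phase in the series.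

Which other quantity moves from member to member along with these heights? We take one candidate at a time, beginning with the bonds, and by bond order is meant the Wiberg bond order in the IAO basis, at B3LYP-D3(BJ)/def2-SVP. Where on the path does the saddle point stand? The transition state is early in all seven members. How evenly do the two new bonds change? In the calculation, in rising order of the synchronicity at the transition state: the isopropyl member, 0.91; the 4-cyanophenyl member, 0.98, and the 4-fluorophenyl member, 0.98, and the pentafluorophenyl member, 0.98, and the 3-fluorophenyl member, 0.99, and the 4-chlorophenyl member, 0.99, and the 3-cyanophenyl member, 1.00, about the same. For the isopropyl member we take each bond on its own: N9-C8 stands at 40% of its change in bond order at the transition state of the isopropyl member, and N6-C3 stands at 33% of its change in bond order.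

The next candidate on our list is the energy of the whole reaction, from the two partners to the ring. In rising order of the reaction energy in electronic energy between the separate, relaxed molecules of the two sides at ωB97M-V/def2-TZVP//B3LYP-D3(BJ)/def2-SVP in the gas phase: the isopropyl member, -28.6 kcal/mol, and the pentafluorophenyl member, -28.3 kcal/mol, about the same; the 3-cyanophenyl member, -26.7 kcal/mol, and the 4-fluorophenyl member, -26.6 kcal/mol, and the 3-fluorophenyl member, -26.4 kcal/mol, and the 4-chlorophenyl member, -26.4 kcal/mol, and the 4-cyanophenyl member, -26.2 kcal/mol, about the same.

Does the reaction energy go along with the barrier here?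

Among the seven members, in every pair that differs in both, the lower barrier in electronic energy above the separated molecules at ωB97M-V/def2-TZVP//B3LYP-D3(BJ)/def2-SVP in the gas phase goes with the lower reaction energy between the separate, relaxed molecules of the two sides; in one further pair the barrier differs though the reaction energy does not.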